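The forecaster thought first of the aldehyde and judged it only mildly electrophilic. The reaction in question is `Br[C:6]([CH:7]=[CH2:2])=[CH2:4].N#Cc1ccc(C[CH:9]=[O:5])cc1>>N#Cc1ccc(C[C@H:9]2[CH2:4][C:6](Br)=[CH:7][CH2:2][O:5]2)cc1`. As drawn, from left to right, this step is a hetero-Diels-Alder reaction of a diene with a heterodienophile. Partner A is `[CH2:2]=[CH:7][C:6](=[CH2:4])Br`, which bears C2, C4, C6 and C7, and partner B is `N#Cc1ccc(C[CH:9]=[O:5])cc1`, which bears O5 and C9. Read from the drawing, C4-C9 and C2-O5 form, C6-C7 rises to a double bond, and C4-C6, C7-C2 and C9-O5 each drops to a single bond. The product bears a six-membered ring that holds O5 and keeps the bromine on C6.

The forecaster reasoned that a methylene would insulate the carbonyl from the cyanophenyl group. That group should exert only a weak inductive pull. The bromine on C6 should be weakly deactivating and should do little to lower the barrier. The free energy barrier should then be high for two molecules brought together with no Lewis acid. Turning to the forming bonds, the forecaster argued that C4 would be the more nucleophilic end of the diene and C9 the electrophilic site. C4-C9 should therefore be fairly well developed at the transition state. C2-O5 should be long, since oxygen would be the poorer terminus for bonding to the diene carbon. The forecaster concluded that one bond partly formed and the other barely begun would place the transition state at the centre of the path.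

The energies come next. Unless something else is named, an energy here is a free energy (low modes after Grimme, 1 M) at ωB97M-V/def2-TZVP on geometries from B3LYP-D3(BJ)/def2-SVP in the gas phase and a barrier is counted from the separated molecules. The electronic cost of reaching the saddle point can be split between the partners. The 26.7 kcal/mol of electronic energy to distort partner A, the 15.3 kcal/mol of electronic energy to distort partner B and the electronic interaction energy of -25.1 kcal/mol between them add up to the barrier of 16.9 kcal/mol in electronic energy above the separated molecules at B3LYP-D3(BJ)/def2-SVP in the gas phase. On the orbital side, the gap from the HOMO of partner A to the LUMO of partner B at B3LYP-D3(BJ)/def2-SVP, 5.1 eV, is smaller than the gap from the HOMO of partner B to the LUMO of partner A at B3LYP-D3(BJ)/def2-SVP, 6.0 eV. Counted as free energy, the step faces a barrier that comes to 39.2 kcal/mol in free energy (low modes after Grimme, 1 M) above the separated molecules at ωB97M-V/def2-TZVP//B3LYP-D3(BJ)/def2-SVP in the gas phase. The blind forecast of 31.0 kcal/mol for the barrier in free energy (low modes after Grimme, 1 M) above the separated molecules at ωB97M-V/def2-TZVP//B3LYP-D3(BJ)/def2-SVP in the gas phase lies 8.2 kcal/mol under the calculated value. The balance between the two ends of the step is a -11.9 kcal/mol reaction energy in free energy (low modes after Grimme, 1 M) between the separate, relaxed molecules of the two sides at ωB97M-V/def2-TZVP//B3LYP-D3(BJ)/def2-SVP in the gas phase.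

The geometry of the path is the next question. The path runs in one stage. The saddle point is the endo one, and its reacting atoms form a ring of six. The optimised structure has C4-C9 at 2.01 Å at the transition state, set against C4-C9 at 1.54 Å at the product end of the path. The blind forecast of 2.10 Å for C4-C9 at the transition state is 0.09 Å longer than the calculated value and counts as a hit. For the carbon-oxygen bond, the structure has C2-O5 at 2.09 Å, set against C2-O5 at 1.41 Å at the product end of the path. The blind forecast of 2.50 Å for C2-O5 at the transition state is 0.41 Å longer than the calculated value.

Bond orders give a second measure of the same structure. The bond orders are of Wiberg's kind, in the IAO basis and the charges are IAO charges, at B3LYP-D3(BJ)/def2-SVP. The two new bonds show a bond order of 0.49 for C4-C9 at the transition state and a bond order of 0.32 for C2-O5. Within partner A, the saddle point has a bond order of 1.38 for C6-C7, a bond order of 1.38 for C4-C6 and a bond order of 1.50 for C7-C2. Partner B shows a bond order of 1.44 for C9-O5. C4-C9 has covered 50% of the way to its product bond order, and C2-O5 has covered 33% of the way to its product bond order. On average the two forming bonds stand at 41% of their change in bond order. The blind forecast that the transition state would be central holds: the saddle point is central.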